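The forecaster had the drawn structures, the list of bonds that change, the level and the medium, and it had no number of the calculation. The step as drawn is `C/[C:7](=[N:9]\O)[NH:4][C:3](N)=O>>[H]/[N:4]=[C:7](\C)[N:9](O)[C:3](N)=O`.

What can be read off the drawing? On the left, C3 is a carbonyl carbon with an amino group, and it is bonded to N4. N4 is bonded to C7, C7 carries a methyl group and a double bond to N9, and N9 bears a hydroxyl group. On the right, C3 sits on N9, and N4 carries a hydrogen and a double bond to C7. N4-C3 breaks and C3-N9 forms. N4-C7 rises to a double bond and C7-N9 drops to a single bond. The reacting atoms form a ring of four atoms at the transition state: C3, N4, C7 and N9.

How would C3 pass from one nitrogen to the other? The forecaster reasoned that the lone pair of N9 would attack C3 as the N4-C3 bond lengthened. It judged that the four atoms would have to lie nearly in one plane, with that lone pair aimed poorly at C3. The forecaster argued that the amino group on C3 would make that carbon a weak target. It reasoned that the hydroxyl group on N9 would weaken the attacking nitrogen. It expected no neighbouring group to offer a relay. C3 should also give up part of its amide conjugation on the way. The forecaster concluded that these points would set the height of the barrier.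

What should the saddle point look like? The forecaster pictured a symmetric arrangement of four atoms, so it expected a central transition state. It expected both changing carbon-nitrogen bonds to be stretched to a similar degree. C3-N9 should be a little longer than N4-C3.

What lengths does the calculation give for these two bonds? The optimised path opens with an N4-C3 distance of 1.41 Å at the reactant end of the path and ends with a C3-N9 distance of 1.42 Å at the product end of the path. The bond that forms comes in with a C3-N9 distance of 1.80 Å at the transition state. The forecast of 1.88 Å for C3-N9 came out 0.08 Å too long, which counts as a hit. The bond that breaks stands at an N4-C3 distance of 1.83 Å. The forecast of 1.80 Å for N4-C3 came out 0.03 Å too short, which counts as a hit.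

By bond order is meant the Wiberg bond order in the IAO basis, by charge the IAO charge, at B3LYP-D3(BJ)/def2-SVP. How far has each bond come on that measure? The pair that forms and breaks shows a C3-N9 bond order of 0.49 at the transition state and an N4-C3 bond order of 0.49. The other two bonds of the ring show an N4-C7 bond order of 1.42 and a C7-N9 bond order of 1.43. C3-N9 has made 49% of its change in bond order, and N4-C3 has made 53% of its change in bond order. The two forming and breaking bonds have made 51% of their change in bond order on average, with a synchronicity of 0.96 at the transition state. The blind forecast that the transition state would be central holds: the saddle point is central. At the transition state, N4-C3 and C3-N9 are about equally far along. Along the path N4-C3 and C3-N9 change together, and along the path the bonds change in one stage.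

What charges do the three atoms around the moving bonds carry? The calculation has N4 with a charge of -0.32 e at the reactant end of the path, and then N4 with a charge of -0.44 e at the transition state. For the second nitrogen there is N9 with a charge of -0.21 e at the reactant end of the path, and then N9 with a charge of -0.11 e at the transition state. Between them stands C3 with a charge of 0.50 e at the reactant end of the path, and then C3 with a charge of 0.51 e at the transition state.

What does the step cost? Energies are given in electronic energy at ωB97M-V/def2-TZVP//B3LYP-D3(BJ)/def2-SVP in the gas phase, unless something else is named, and a barrier is counted from the minimum at the reactant end of the path. The balance of the step is a reaction energy in electronic energy between the minima at the two ends of the path at ωB97M-V/def2-TZVP//B3LYP-D3(BJ)/def2-SVP in the gas phase that comes to 18.6 kcal/mol. The climb comes out as a barrier of 53.5 kcal/mol in electronic energy above the minimum at the reactant end of the path at ωB97M-V/def2-TZVP//B3LYP-D3(BJ)/def2-SVP in the gas phase. The blind forecast of 40.0 kcal/mol for the barrier in electronic energy above the minimum at the reactant end of the path at ωB97M-V/def2-TZVP//B3LYP-D3(BJ)/def2-SVP in the gas phase came out 13.5 kcal/mol too low.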